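How high is the barrier of the step `CO/[CH:2]=[CH:3]/[C:9](Cl)=[CH:8]\[CH3:5]>>CO[CH2:2]/[CH:3]=[C:9](/Cl)[CH:8]=[CH2:5]`, and what does its transition state look like?

On seeing the structures the forecaster pictured H5 bridging C2 and C5 with both bonds partly made. The step drawn here, read from left to right, is a [1,5]-sigmatropic hydrogen shift.

Let us read the drawing slowly before we go on. In the reactant the methoxy group stands on C2, a carbon of a double bond, and C5 is a methyl carbon attached to C8. The chlorine sits on C9 on both sides of the arrow. In the product C2 is a saturated carbon that still carries the methoxy group, and C5 is a bare terminal methylene. So H5-C5 breaks and H5-C2 forms, while C5-C8 and C9-C3 rise to double bonds and C8-C9 and C3-C2 drop to single bonds.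

Now follow the forecaster's line of thought. The forecaster reasoned that the oxygen lone pair would be conjugated with the whole diene in the reactant and cut off from it in the product. It concluded that the product should lie above the reactant. From that it expected a late transition state, with the forming bond H5-C2 shorter than the breaking bond H5-C5. Both should be stretched beyond a normal carbon-hydrogen bond. The forecaster reasoned that the ends of the chain would have to bend toward each other for H5 to bridge them, and that this would cost energy. The methoxy group on the receiving carbon should lower the barrier somewhat, and the uphill energy balance should raise it.

Now we turn to the calculation, and we begin with the energies. Here is the convention for them: unless something else is named, barriers are counted from the minimum at the reactant end of the path and given in electronic energy, in the gas phase, at ωB97M-V/def2-TZVP//B3LYP-D3(BJ)/def2-SVP. For the balance of the whole step, the calculation gives a reaction energy of 8.0 kcal/mol at ωB97M-V/def2-TZVP//B3LYP-D3(BJ)/def2-SVP in the gas phase, in electronic energy, between the minima at the two ends of the path. The climb itself comes out as a 42.3 kcal/mol barrier at ωB97M-V/def2-TZVP//B3LYP-D3(BJ)/def2-SVP in the gas phase, in electronic energy, above the minimum at the reactant end of the path. The blind forecast of 36.0 kcal/mol for the barrier in electronic energy above the minimum at the reactant end of the path at ωB97M-V/def2-TZVP//B3LYP-D3(BJ)/def2-SVP in the gas phase lies 6.3 kcal/mol under the calculated value.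

Next, look at the motion of the hydrogen. The saddle point has a single imaginary frequency of 1528i cm-1. H5-C2 makes up 51% of the stretching of the two forming and breaking bonds in the imaginary mode, and H5-C5 makes up 49% of the stretching of the two forming and breaking bonds in the imaginary mode.

Lengths come next, and it helps to know the intact bonds for scale. These are H5-C5 at 1.10 Å at the reactant end of the path and H5-C2 at 1.11 Å at the product end of the path. Between those ends, the optimised structure has H5-C2 at 1.41 Å at the transition state. The forecast of 1.37 Å for H5-C2 is 0.04 Å shorter than the calculated value and counts as a hit. For the breaking bond, the structure has H5-C5 at 1.46 Å. The forecast of 1.44 Å for H5-C5 is 0.02 Å shorter than the calculated value and counts as a hit. H5-C5 at the transition state, 1.46 Å, is longer than H5-C2, 1.41 Å.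

We still have to ask how far each bond has come, so we need two more terms. By bond order is meant the Wiberg bond order in the IAO basis, by charge the IAO charge, at B3LYP-D3(BJ)/def2-SVP. The migrating atom shows a charge of 0.14 e on H5 at the reactant end of the path and a charge of 0.12 e on H5 at the transition state. The carbon that gives it up shows a charge of -0.39 e on C5 at the reactant end of the path and a charge of -0.32 e on C5 at the transition state. The carbon that receives it shows a charge of 0.08 e on C2 at the reactant end of the path and a charge of 0.01 e on C2 at the transition state.

The bonds to the hydrogen show a bond order of 0.47 for H5-C2 and a bond order of 0.44 for H5-C5. In the chain the calculation has a bond order of 1.40 for C5-C8 and a bond order of 1.46 for C9-C3. Beside them stand a bond order of 1.40 for C8-C9 and a bond order of 1.28 for C3-C2. H5-C2 stands at 51% of its change in bond order, and H5-C5 stands at 54% of its change in bond order. On average the two forming and breaking bonds stand at 53% of their change in bond order. As for the look of the transition state, the blind forecast that the transition state would be late does not hold: this is a central transition state.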